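`[Pd+:6]<-1<-2([c:4]3c(N)cc(OC)c(c3)C(=O)NC3CCNCC3)(<-[P:1](c3ccccc3[P:5]2(C)C)(C)C)<-[CH:2](C#N)=[CH2:3]1`

On both sides of the step the five-membered chelate ring through P1 and P5 stays whole, each phosphorus with its two methyl groups and a benzene backbone bridging them. The aryl ring keeps its amino group next to C4, its methoxy group para to C4 and, beside the methoxy group, an amide whose nitrogen carries a six-membered piperidine ring with a free ring nitrogen. The nitrile stays on C2.

The step, from the aryl alkene complex to the alkyl complex, is `[Pd+:6]<-1<-2([c:4]3c(N)cc(OC)c(c3)C(=O)NC3CCNCC3)(<-[P:1](c3ccccc3[P:5]2(C)C)(C)C)<-[CH:2](C#N)=[CH2:3]1>>[Pd+:6]<-12(<-[P:1](C)(c3c(cccc3)[P:5]1(C)C)C)<-[c:4]1(cc(C(=O)NC3CCNCC3)c(cc1N)OC)[CH2:3][C@H:2]2C#N`. What happens here is the shift of an aryl carbon from cationic palladium to a bound alkene. An arrow shows a ligand atom that lends electrons to the metal, and arrows from neighbouring carbons stand for one side-on hold. The source of the energies and structures is OrbMol v2, a neural network potential. In the starting complex Pd6 bears bis(dimethylphosphino)benzene. C4 is the aryl carbon attached to Pd6, and the alkene is acrylonitrile, with the nitrile on C2 and with C3 as its terminal methylene carbon.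

In the drawing C4-C3 forms while Pd6-C3 breaks and Pd6-C4 loosens; C2-C3 drops from a double to a single bond, and Pd6-C2 becomes a plain single bond. In the final form C3 is a methylene group between the aryl ring and C2, C2 carries a hydrogen, the nitrile and Pd6 with a defined configuration, and Pd6, C2, C3 and C4 make a four-membered ring.

The drawing leaves three matters open. Must the alkene turn before C4 can reach C3? The alkene starts near the plane of the other ligands, so no turn from an upright form is in the barrier. Which atoms stand across the metal from each other? At the start C4 stands across Pd6 from P1, at the end C2 from P5, and no rearranged form was calculated. What becomes of the hold of Pd6 on the aryl carbon? At the end C4 still fills a site on Pd6, and the drawing gives this looser hold as an arrow.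

The three points read as follows. C4-C3 runs from 2.69 Å through 2.11 Å at the top of the barrier to 1.53 Å. C2-C3 is 1.42 Å at the top of the barrier, against 1.36 Å in the starting form and 1.53 Å in the final form. Pd6-C4 is 2.07 Å in the starting form and 2.11 Å at the top of the barrier. Pd6-C3 runs from 2.33 Å in the starting form to 2.34 Å at the top of the barrier and to 2.70 Å in the final form. Pd6-C2 goes from 2.16 Å at the top of the barrier to 2.09 Å in the final form. In the starting form Pd6-P1 is 2.35 Å, at the top of the barrier 2.30 Å, in the final form 2.23 Å; in the starting form Pd6-P5 is 2.26 Å, at the top of the barrier 2.28 Å, in the final form 2.35 Å.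

OrbMol v2 approximates ωB97M-V/def2-TZVPD; a small network trained at that level on like steps corrected its electronic energies. The whole is a cation with one charge, treated without a counterion. Gas-phase electronic energy is meant, measured from the first minimum. This step has a 2.5 kcal/mol barrier. One initial conformer stands behind the barrier. The final form has a barrier that comes to 30.9 kcal/mol for the way back. The step ends 28.4 kcal/mol below its start. In one direction, forward or back, the barrier is near the error of the method. The earlier and later steps of the cycle were left out.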